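I start from one member and read its bonds. The difluoromethyl case is drawn as `O=[C:9]=[C:1](F)F.CC[C:7]#[C:2]C(F)F>>CC[C:7]1=[C:2](C(F)F)[C:9](=O)[C:1]1(F)F`. Two bonds form, C1-C7 and C9-C2. Nothing breaks outright: C1-C9 drops to a single bond, and C2-C7 goes from triple to double. The product carries a four-membered ring. C9 keeps its oxygen and C1 keeps its two fluorines.

There are eleven members, and each has `O=[C:9]=[C:1](F)F` as one partner. The other partner always has an ethyl group on C7. What varies is the group on C2. That group stands right beside the new C9-C2 bond.

I sort the members by the atom that binds C2. Oxygen does so in the trifluoromethoxy and acetoxy members. Silicon does so in the trimethylsilyl member. Carbon does so in the remaining eight. Four of those eight have a methylene carbon there: (trimethylsilyl)methyl, isobutyl, cyanomethyl and methoxymethyl. In cyclobutyl and 1,3-dioxolan-2-yl, that carbon belongs to a ring. In tert-butyl it bears three methyl groups, and in difluoromethyl it bears two fluorines. I commit to that sorting and move on.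

How high is the climb for each member? And what changes along with it? I need energies now. The level is ωB97M-V/def2-TZVP//B3LYP-D3(BJ)/def2-SVP in the gas phase, the energies are given in electronic energy and a barrier is counted from the complex of the two partners, unless something else is named.

In the calculation, the highest barriers in electronic energy above the complex of the two partners at ωB97M-V/def2-TZVP//B3LYP-D3(BJ)/def2-SVP in the gas phase in the series are about the same: 10.3 kcal/mol for the trifluoromethoxy member and 9.9 kcal/mol for the difluoromethyl member. The next pair I take is this one: the barrier in electronic energy above the complex of the two partners at ωB97M-V/def2-TZVP//B3LYP-D3(BJ)/def2-SVP in the gas phase for the acetoxy member, 8.7 kcal/mol, and that for the cyanomethyl member, 8.3 kcal/mol, are about the same. Beside them, the barrier in electronic energy above the complex of the two partners at ωB97M-V/def2-TZVP//B3LYP-D3(BJ)/def2-SVP in the gas phase for the trimethylsilyl member, 6.2 kcal/mol, is lower than that for the 1,3-dioxolan-2-yl member, 8.5 kcal/mol. Then I take two more: the barrier in electronic energy above the complex of the two partners at ωB97M-V/def2-TZVP//B3LYP-D3(BJ)/def2-SVP in the gas phase for the cyclobutyl member, 5.6 kcal/mol, and that for the (trimethylsilyl)methyl member, 6.2 kcal/mol, are about the same. Three members are still open. The isobutyl case comes out with a 6.4 kcal/mol barrier in electronic energy above the complex of the two partners at ωB97M-V/def2-TZVP//B3LYP-D3(BJ)/def2-SVP in the gas phase for the isobutyl member. Next I note a 6.7 kcal/mol barrier in electronic energy above the complex of the two partners at ωB97M-V/def2-TZVP//B3LYP-D3(BJ)/def2-SVP in the gas phase for the methoxymethyl member. Then I note a 5.6 kcal/mol barrier in electronic energy above the complex of the two partners at ωB97M-V/def2-TZVP//B3LYP-D3(BJ)/def2-SVP in the gas phase for the tert-butyl member. Over the eleven I get a range of 4.7 kcal/mol between the lowest and the highest value of the barrier in electronic energy above the complex of the two partners at ωB97M-V/def2-TZVP//B3LYP-D3(BJ)/def2-SVP in the gas phase in the series.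

Now I look inside the transition state. Charges are IAO charges and bond orders are Wiberg bond orders in the IAO basis, at B3LYP-D3(BJ)/def2-SVP. Where on the path does it stand? The transition state is early in all eleven members. Which of the two new bonds, C1-C7 or C9-C2, has come further? I check one oxygen case: C9-C2 is further along than C1-C7 at the transition state of the trifluoromethoxy member, and on average the two forming bonds stand at 18% of their change in bond order at the transition state of the trifluoromethoxy member. I check the silicon case as well: C9-C2 is further along than C1-C7 at the transition state of the trimethylsilyl member, and on average the two forming bonds stand at 23% of their change in bond order at the transition state of the trimethylsilyl member.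

Next comes the atom that carries the group. For C2 the calculation finds -0.30 e on C2, -0.01 e on C2 at the transition state of the cyclobutyl member and 0.14 e on C2 at the transition state of the acetoxy member. Does that charge go along with the barrier?

Among the eleven members, in seventeen of the thirty-three pairs that differ in both, the lower barrier in electronic energy above the complex of the two partners at ωB97M-V/def2-TZVP//B3LYP-D3(BJ)/def2-SVP in the gas phase goes with the more negative charge on C2 at the transition state, in the other sixteen with the more positive: the two do not go one way together; in five further pairs the barrier differs though that charge does not.

Now the reaction energies. For the whole step I arrive at this sequence: in rising order of the reaction energy in electronic energy between the minima at the two ends of the path at ωB97M-V/def2-TZVP//B3LYP-D3(BJ)/def2-SVP in the gas phase: the trifluoromethoxy member, -82.5 kcal/mol, and the acetoxy member, -81.6 kcal/mol, about the same; the cyanomethyl member, -72.6 kcal/mol, and the methoxymethyl member, -72.2 kcal/mol, and the (trimethylsilyl)methyl member, -72.1 kcal/mol, about the same; the cyclobutyl member, -70.9 kcal/mol, and the difluoromethyl member, -70.3 kcal/mol, and the 1,3-dioxolan-2-yl member, -69.9 kcal/mol, about the same; the tert-butyl member, -68.4 kcal/mol, and the isobutyl member, -67.9 kcal/mol, about the same; the trimethylsilyl member, -62.3 kcal/mol. Does the reaction energy go along with the barrier here?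

Among the eleven members, in twenty-six of the thirty-two pairs that differ in both, the lower barrier in electronic energy above the complex of the two partners at ωB97M-V/def2-TZVP//B3LYP-D3(BJ)/def2-SVP in the gas phase goes with the higher reaction energy between the minima at the two ends of the path, in the other six with the lower; in six further pairs the barrier differs though the reaction energy does not.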